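Let us put the two molecules on the board and read off what sits where. The reaction as drawn is `COCc1ccc[n:4]c1.C1CC1[CH2:6][Cl:8]>>COCc1ccc[n+:4]([CH2:6]C2CC2)c1.[Cl-:8]`. On the left stands `COCc1ccc[n:4]c1`, a six-membered ring with the nitrogen N4 in it and a methoxymethyl group on a ring carbon, with one ring carbon between that position and N4. Its partner `[Cl:8][CH2:6]C1CC1` has a three-membered carbon ring, and attached to that ring is the methylene carbon C6, which bears Cl8. On the right, N4 carries a formal positive charge and is bonded to C6, and Cl8 stands alone as chloride. So N4-C6 forms and C6-Cl8 breaks, and these are the two bonds we watch. As drawn, from left to right, this step is a Menshutkin-type alkylation of an azine at nitrogen by an alkyl halide.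

Before any numbers, let us hear what was expected from these structures alone. The forecaster reasoned that N4 would keep its ordinary nucleophilicity. It thought that the primary carbon C6 would be open to attack from the side opposite Cl8. The forecaster argued that chloride would be only a moderate leaving group. It reasoned that pulling charges apart from two neutral partners should cost energy, and that the polar medium should ease that cost. The forecaster inferred a single figure for the barrier from these points. It reasoned that the displacement would pass one transition state in one continuous stage. The forecaster judged that this transition state would be central because the bond to the neutral nitrogen would have to build charge before the chloride departed. It concluded that the two bond changes would run together.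

Now we walk the path from the reactant end. What follows is electronic energy at B3LYP-D3(BJ)/ma-def2-SVP (with p functions on hydrogen) in a conductor-like polarizable continuum model of acetonitrile wherever nothing else is named, with each barrier counted from the complex of the two partners; the geometries were optimised in that medium too. The bond orders are of Wiberg's kind, in the IAO basis.

Where does the transition state lie? The transition state comes at 39% of the stretch of the path in which the bonds change. Around C6 we keep our eyes on N4 and Cl8, and at 39% of the stretch of the path in which the bonds change the electronic energy at B3LYP-D3(BJ)/ma-def2-SVP (with p functions on hydrogen) in a conductor-like polarizable continuum model of acetonitrile is 15.3 kcal/mol above the complex of the two partners, with N4-C6 at 2.36 Å (bond order 0.21), C6-Cl8 at 2.42 Å (0.41). The blind forecast that the transition state would be central does not hold: the two forming and breaking bonds have made 39% of their change in bond order at the transition state, on average: by that measure (under 40% early, over 60% late) it is early; where it lies on the way, in per cent of the stretch, is another measure.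

The height of this saddle point comes out as a barrier of 23.0 kcal/mol in electronic energy above the complex of the two partners at ωB97M-V/def2-TZVP//B3LYP-D3(BJ)/ma-def2-SVP (with p functions on hydrogen) in a conductor-like polarizable continuum model of acetonitrile. Beside it stands a barrier of 15.3 kcal/mol in electronic energy above the complex of the two partners at B3LYP-D3(BJ)/ma-def2-SVP (with p functions on hydrogen) in a conductor-like polarizable continuum model of acetonitrile. The blind forecast of 23.0 kcal/mol for the barrier in electronic energy above the complex of the two partners at B3LYP-D3(BJ)/ma-def2-SVP (with p functions on hydrogen) in a conductor-like polarizable continuum model of acetonitrile lies 7.7 kcal/mol over the calculated value.

Then we return to N4 and Cl8 along the path, and at 76% of the stretch of the path in which the bonds change the electronic energy at B3LYP-D3(BJ)/ma-def2-SVP (with p functions on hydrogen) in a conductor-like polarizable continuum model of acetonitrile is 5.6 kcal/mol above the complex of the two partners, with N4-C6 at 1.91 Å (bond order 0.63), C6-Cl8 at 2.86 Å (0.08). The point at 76% of that stretch is not the path's end: its energy stands 27.3 kcal/mol above the minimum at the product end of the path. The calculation gives a reaction energy in electronic energy between the minima at the two ends of the path at B3LYP-D3(BJ)/ma-def2-SVP (with p functions on hydrogen) in a conductor-like polarizable continuum model of acetonitrile that comes to -21.7 kcal/mol. The blind forecast that the path would run in one stage holds: along the path the bonds change in one stage. Concerning the sequence of the two bond changes, the forecast that the two bonds would change together along the path has the numbers leaning against it: they put the breaking of C6-Cl8 ahead of the forming of N4-C6, though not by enough on every measure for a firm call. On the same geometries the more reliable ωB97M-V/def2-TZVP gives this step a reaction energy of -14.4 kcal/mol.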